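`C[C:1]1=[C:2](C2CCCC2)[CH2:4][C:9](=[O:6])[CH2:3]1>>C[C:1]([C:2](C1CCCC1)=[CH2:4])=[CH2:3].[C-:9]#[O+:6]`

`C[C:1]1=[C:2](CC#N)[CH2:4][C:9](=[O:6])[CH2:3]1>>C[C:1]([C:2](CC#N)=[CH2:4])=[CH2:3].[C-:9]#[O+:6]`

Taken from left to right as drawn, the one reaction is a cheletropic loss of carbon monoxide from a cyclic ketone to a diene and so is the other.

The single change between the two structures lies on C2: the cyclopentyl member carries a cyclopentyl group there, the cyanomethyl member a cyanomethyl group. On the left-hand side of each reaction stands one molecule, a five-membered cyclic ketone with a carbon-carbon double bond in the ring. The ring runs through C1, C2, C4, C9 and C3, and O6 is bonded to C9. On the right-hand side stand two molecules: carbon monoxide, made up of C9 and O6, and an open-chain diene with the carbon chain C3, C1, C2, C4. For both members alike, two bonds break, C4-C9 and C3-C9. No bond on the right-hand side joins two atoms that are unbonded on the left-hand side. C4-C2 rises to a double bond, and so does C1-C3. C2-C1 drops to a single bond, and C9-O6 rises to a triple bond. The changed group stands directly on C2, an atom whose bonds change: on the left-hand side C2 is a ring atom of the double bond to C1, and on the right-hand side it is an inner carbon of the diene. C2 is next to C4, which on the left-hand side is bonded to C9. In the cyanomethyl member, the cyano group stands on the methylene carbon attached to C2.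

Right-hand side less left-hand side, taken between the separate, relaxed molecules of the two sides: that is either member's reaction energy; the reaction energies compared are electronic ones, for the gas phase; which member has the lower, that is the more negative, reaction energy is said only for differences above 1.0 kcal/mol; reactants and products keep the structures optimised at B3LYP-D3(BJ)/def2-SVP, at whichever level their energy is computed.

At B3LYP-D3(BJ)/def2-SVP, 32.9 kcal/mol is computed as the reaction energy of the cyclopentyl member, 30.8 kcal/mol as that of the cyanomethyl member: the cyanomethyl member is lower in reaction energy by 2.1 kcal/mol.

The cyclopentyl member has a reaction energy of 27.4 kcal/mol at ωB97M-V/def2-TZVP, the cyanomethyl member one of 25.2 kcal/mol: the cyanomethyl member is lower in reaction energy by 2.2 kcal/mol.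

The cyanomethyl member's reaction energy less the cyclopentyl member's equals the energy of an exchange on paper, in which the cyanomethyl member's reaction runs forwards and the cyclopentyl member's backwards.

On going from B3LYP-D3(BJ)/def2-SVP to ωB97M-V/def2-TZVP the reaction energy of the cyclopentyl member shifts by -5.5 kcal/mol, the one of the cyanomethyl member by -5.6 kcal/mol; with its sign, the difference is -2.1 kcal/mol before and -2.2 kcal/mol after the change, 0.1 kcal/mol apart.

Within the class (320 counted pairs from 264 reactions), signs aside, the median is 4.5 kcal/mol for a reaction energy's shift and 0.5 kcal/mol for a difference's change, and 1.1 kcal/mol bounds the change in eight pairs out of ten; a lower member can be named at B3LYP-D3(BJ)/def2-SVP in 192 pairs: at ωB97M-V/def2-TZVP the same member is lower in 148, the other in none, and the call is too close in 44; this pair is part of that count.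

If a further pair from the class is to be judged, carry the difference at B3LYP-D3(BJ)/def2-SVP over unchanged; eight times out of ten the difference at ωB97M-V/def2-TZVP lies within 1.1 kcal/mol of that; the lower member stays the lower in 148 of 192 pairs that can be ranked; the 0.5 kcal/mol of a difference compares with 4.5 kcal/mol for a reaction energy on its own: at least double; the accuracy of either level is not what these counts test.

This pair: a change of 0.1 kcal/mol in the difference, within the 1.1 kcal/mol that covers eight pairs in ten; and the cyanomethyl member keeps the lower reaction energy from B3LYP-D3(BJ)/def2-SVP to ωB97M-V/def2-TZVP.

How often such an estimate holds was counted on some computed cases of the class; for further cases it may hold less often.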